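The two reactions are drawn as `CC[N:2](C)[O:6][C:1](C)(C)C>>CC[N+:2](C)([O-:6])[C:1](C)(C)C` for the ethyl member and `C[N:2](CN)[O:6][C:1](C)(C)C>>C[N+:2](CN)([O-:6])[C:1](C)(C)C` for the aminomethyl member. In each reactant the tert-butyl carbon C1 is bonded to O6, and O6 is bonded to N2. Between reactant and product, C1-O6 breaks and C1-N2 forms. The product carries a formal positive charge on N2 and a formal negative charge on O6, and the three reacting atoms make up a three-membered ring at the saddle point. N2 bears a methyl group in both members. Its remaining substituent is the one thing that is changed: an ethyl group in `CC[N:2](C)[O:6][C:1](C)(C)C`, an aminomethyl group in `C[N:2](CN)[O:6][C:1](C)(C)C`. The varied group sits directly on an atom that receives a new bond, and one atom away from O6.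

From the structures alone, the forecaster reasoned that the tertiary migrating carbon would become strongly cationic above a nitrogen-oxygen unit of negative character. A substituent able to stabilise that negative charge was expected to ease the shift. The forecaster thought that the ethyl group would do nothing special here. It reasoned that the heteroatom of the aminomethyl group would draw density away from nitrogen, and that the hydrogens of the amino group could reach the emerging oxide and support it. The aminomethyl member was accordingly expected to need the smaller electronic cost.

A word on conventions comes before any value: energies are given in electronic energy at B3LYP-D3/TZVP in the gas phase, unless something else is named, and a barrier is counted from the reactant as the data set optimised it on its own. The energies are the RGD1 data set's own, at B3LYP-D3/TZVP; the set assigned each saddle point to its reaction with a trained classifier and reports no path followed from any of them at a DFT level; bond orders and charges are ours, at B3LYP-D3(BJ)/def2-SVP on the data set's geometries. On the two barriers: the blind forecast that the aminomethyl member would have the lower barrier does not hold: the barrier in electronic energy at B3LYP-D3/TZVP in the gas phase (above the reactant as the data set optimised it on its own) for the aminomethyl member, 71.3 kcal/mol, is higher than that for the ethyl member, 70.2 kcal/mol. The calculation gives the difference directly: the barrier in electronic energy at B3LYP-D3/TZVP in the gas phase (above the reactant as the data set optimised it on its own) of the ethyl member lies 1.1 kcal/mol below that of the aminomethyl member. On the size of the separation: the blind forecast of 2.0 kcal/mol for the gap by which the aminomethyl member would lie below the other, both barriers taken in electronic energy at B3LYP-D3/TZVP in the gas phase (above the reactant as the data set optimised it on its own), came out 3.1 kcal/mol too large.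

The two saddle points can now be set side by side. For what follows, by bond order is meant the Wiberg bond order in the IAO basis, by charge the IAO charge, at B3LYP-D3(BJ)/def2-SVP on the data set's geometries. The varied group stands on N2, and the bond to ask about next is C1-N2. The calculation gives lengths of 2.06 Å for C1-N2 and 2.07 Å for C1-O6 at the transition state of the ethyl member, and for the other case it gives lengths of 2.07 Å for C1-N2 and 2.11 Å for C1-O6 at the transition state of the aminomethyl member. Several quantities can be dealt with at once: the two members are about the same in the C1-N2 distance, the charge on C1 and the charge on O6, all at the transition state. The breaking bond is where the geometries separate: C1-O6 at the transition state of the ethyl member, 2.07 Å, is shorter than that bond at the transition state of the aminomethyl member, 2.11 Å. On the balance of the two changing bonds within each saddle point: C1-O6 is further along than C1-N2 at the transition state of the ethyl member, and C1-O6 is further along than C1-N2 at the transition state of the aminomethyl member. The charge on the substituted atom comes out as -0.01 e on N2 at the transition state of the ethyl member and as -0.03 e on N2 at the transition state of the aminomethyl member. As to position between the two sides, the transition state is central in both members. What remains is the energy of the amine oxide side, where the calculation finds that the reaction energy in electronic energy at B3LYP-D3/TZVP in the gas phase (between the molecules of the two sides, each as the data set optimised it on its own) for the aminomethyl member, 18.9 kcal/mol, and that for the ethyl member, 18.3 kcal/mol, are about the same.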